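In `C[C:3]#[CH:5].Fc1ccccc1[S:8][OH:7]>>C/[CH:3]=[CH:5]/[S@@:8](c1ccccc1F)=[O:7]` two bonds have to form, C3-H7 and C5-S8, and one has to break, O7-H7. As drawn, from left to right, this step is a syn addition of a sulfenic acid to an alkyne over five centres, giving the vinyl sulfoxide. The hydrogen H7 travels from O7 to C3, and S8 takes C5 as a new partner.

A height for this step means something only once two questions are settled. Which kind of energy is being counted? From which starting point does the count begin? Energies are given in electronic energy at ωB97M-V/def2-TZVP//B3LYP-D3(BJ)/def2-SVP in the gas phase and a barrier is counted from the separated molecules, unless something else is named. For this saddle point the calculation finds a 16.8 kcal/mol barrier at ωB97M-V/def2-TZVP//B3LYP-D3(BJ)/def2-SVP in the gas phase, in electronic energy, above the separated molecules.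

That figure describes molecules with motionless nuclei, so what has to be known next is the effect of their vibrations. With zero-point energy included, the step has a 15.4 kcal/mol barrier at ωB97M-V/def2-TZVP//B3LYP-D3(BJ)/def2-SVP in the gas phase, in electronic energy with zero-point energy, above the separated molecules. The enthalpy of activation is the heat content of the saddle point minus that of the starting molecules, with vibrational and thermal energy counted in. For that quantity the step has a 14.8 kcal/mol barrier at ωB97M-V/def2-TZVP//B3LYP-D3(BJ)/def2-SVP in the gas phase, in enthalpy, above the separated molecules.

Free energy is the next kind to examine. Treated harmonically, the saddle point stands at a 26.3 kcal/mol barrier at ωB97M-V/def2-TZVP//B3LYP-D3(BJ)/def2-SVP in the gas phase, in free energy (harmonic, 1 atm), above the separated molecules. What does the treatment of the low modes do to this figure? The alternative treatment brings a 27.0 kcal/mol barrier at ωB97M-V/def2-TZVP//B3LYP-D3(BJ)/def2-SVP in the gas phase, in free energy (low modes after Grimme, 1 atm), above the separated molecules. The standard state is still open. For the harmonic treatment, the other standard state brings a 24.4 kcal/mol barrier at ωB97M-V/def2-TZVP//B3LYP-D3(BJ)/def2-SVP in the gas phase, in free energy (harmonic, 1 M), above the separated molecules. With both choices changed, the step has a 25.1 kcal/mol barrier at ωB97M-V/def2-TZVP//B3LYP-D3(BJ)/def2-SVP in the gas phase, in free energy (low modes after Grimme, 1 M), above the separated molecules.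

Every count so far began at the separated molecules. The two partners also form a complex, and that complex is the minimum at the reactant end of the path. What does the height become from there? The step now has a 23.1 kcal/mol barrier at ωB97M-V/def2-TZVP//B3LYP-D3(BJ)/def2-SVP in the gas phase, in electronic energy, above the complex of the two partners. Its free-energy counterpart is a 22.8 kcal/mol barrier at ωB97M-V/def2-TZVP//B3LYP-D3(BJ)/def2-SVP in the gas phase, in free energy (low modes after Grimme, 1 M), above the complex of the two partners.

How far apart do the two zeros lie? Counted from the complex of the two partners the barrier in electronic energy at B3LYP-D3(BJ)/def2-SVP in the gas phase is 8.3 kcal/mol higher than counted from the separated molecules. One caution: in a basis of this size each partner borrows the other's basis functions once the two are close, which lowers the complex and the transition state by a few kcal/mol against the separated molecules (basis-set superposition).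

One question remains: where does the step lead? The step carries a reaction energy of -15.8 kcal/mol at B3LYP-D3(BJ)/def2-SVP in the gas phase, in electronic energy, between the minima at the two ends of the path. The same step carries a reaction energy of -22.1 kcal/mol at ωB97M-V/def2-TZVP//B3LYP-D3(BJ)/def2-SVP in the gas phase, in electronic energy, between the minima at the two ends of the path.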